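On the board we have `COC(=O)C[N:8]=[N+:4]=[N-:1].CCC[CH:7]=[CH2:6]>>CCC[C@@H:7]1[N:8](CC(=O)OC)[N:4]=[N:1][CH2:6]1`. Two bonds have to form, N8-C7 and N1-C6, and no bond is broken outright: no atom loses a neighbour as drawn. C7-C6 drops to a single bond, and N8-N4 drops to a single bond. N4-N1 is drawn double on both sides.

Let us walk round the atoms. N8 is the azide nitrogen that carries the methylene group next to the ester; N4 stands in the middle of the azide with a formal plus charge; N1 is the terminal nitrogen with a formal minus charge. On the alkene, C6 is the methylene end and C7 is the carbon that bears the propyl chain. In the drawn product the formal charges are gone. N8 now has three neighbours: the side-chain methylene, N4 and C7. N1 has two, N4 and C6. The atoms N8, N4, N1, C6 and C7 make a five-membered ring, and the ester side chain and the propyl chain stand on adjacent ring atoms, N8 and C7. The ester group itself and the propyl chain take no part in the bond changes as drawn.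

The step drawn here, read from left to right, is a 1,3-dipolar cycloaddition of an azide to an alkene.

Two conventions come next. Energies are given in electronic energy at B3LYP-D3(BJ)/def2-SVP in the gas phase and a barrier is counted from the complex of the two partners, unless something else is named. The charges are IAO charges and the bond orders are of Wiberg's kind, in the IAO basis.

Let us stay with the pairs N8 and C7, N1 and C6, and read the distances between them on the path. 26% of the way along the stretch of the path in which the bonds change, the electronic energy at B3LYP-D3(BJ)/def2-SVP in the gas phase lies 14.4 kcal/mol above the complex of the two partners; N8-C7 measures 2.35 Å (bond order 0.15), N1-C6 measures 2.35 Å (0.17).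

Where does the transition state lie? 45% of the stretch of the path in which the bonds change lies before the transition state. How high does it stand? The calculation gives a barrier of 17.2 kcal/mol in electronic energy above the complex of the two partners at B3LYP-D3(BJ)/def2-SVP in the gas phase, and beside it stands a barrier of 21.7 kcal/mol in electronic energy above the complex of the two partners at ωB97M-V/def2-TZVP//B3LYP-D3(BJ)/def2-SVP in the gas phase. How far have the bond changes come there? Judged by how far the bond changes have come at the transition state, 35% on average (under 40% early, over 60% late), the transition state is early; the per cent of the stretch says where it lies on the way, which is another measure. Along the path the bonds change in one stage.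

We return to the pairs N8 and C7, N1 and C6, the two that close the ring. 99% of the way along the stretch of the path in which the bonds change, the electronic energy at B3LYP-D3(BJ)/def2-SVP in the gas phase lies 15.6 kcal/mol below the complex of the two partners; N8-C7 measures 1.62 Å (bond order 0.88), N1-C6 measures 1.54 Å (0.96). At 99% of that stretch the path is not yet at its end: the energy there lies 8.9 kcal/mol above the minimum at the product end of the path. The step as a whole has a reaction energy that comes to -24.5 kcal/mol in electronic energy between the minima at the two ends of the path at B3LYP-D3(BJ)/def2-SVP in the gas phase.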